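Take the bonds that have to be made and broken in `C[C:3](=[CH2:4])[CH:8]1N[CH:6]1[CH3:2]>>C[C:3]([CH3:4])=[CH:8]N[CH:6]=[CH2:2]`: C4-H2 has to form, while C2-H2 and C8-C6 have to break. Sorted by what happens to the bonds, this step stands with steps that start from one molecule, from two public data sets, recomputed alike, in which likewise a carbon-hydrogen bond forms, a carbon-carbon bond breaks, a carbon-hydrogen bond breaks, two carbon-carbon single bonds become double bonds and a carbon-carbon double bond becomes a single bond. The sorting looks at the changing bonds and at which of them share an atom, at nothing beyond in the molecule; the members hold up to 10 non-hydrogen atoms. What is the reactant, then? You have a three-membered ring of C8, C6 and a nitrogen, and that nitrogen carries one hydrogen. Each ring carbon carries one hydrogen and one substituent. On C8 you find an alkenyl group: C3 is bonded to C8, holds a methyl group, and is doubly bonded to the methylene end C4. On C6 you find a methyl group, C2, and H2 is one of its three hydrogens. Where does H2 go? It passes from C2 to C4, and at the saddle point the reacting atoms C2, C6, C8, C3, C4 and H2 form a ring of six atoms. Which bonds change order? C6-C2 rises to a double bond, C3-C8 rises to a double bond, and C4-C3 drops to a single bond. What is new in the product `[CH2:2]=[CH:6]N[CH:8]=[C:3](C)[CH3:4]`? The three-membered ring is open, and the nitrogen links two alkenyl arms: C6 bears a methylene end, C2, and C8 is doubly bonded to C3, which now bears two methyl groups, one of them C4 with the former H2. Counted from the minimum at the reactant end of the path: electronic energies, gas phase, geometries from B3LYP-D3(BJ)/def2-SVP throughout. At B3LYP-D3(BJ)/def2-SVP this step's barrier is 36.3 kcal/mol, at ωB97M-V/def2-TZVP 42.6 kcal/mol: a move by +6.3 kcal/mol. For that change the class's median is +6.9 kcal/mol over 50 steps computed alike; eight of ten lie between +5.2 kcal/mol and +10.1 kcal/mol; this step lies inside that span. In eight of ten or more of these steps the class's median, added to the barrier at B3LYP-D3(BJ)/def2-SVP, gave the barrier at ωB97M-V/def2-TZVP to within 3.2 kcal/mol: on a next step of the class computed alike allow for that much. With nothing added this step's barrier at B3LYP-D3(BJ)/def2-SVP lies 6.3 kcal/mol from the one at ωB97M-V/def2-TZVP; the class's median brings it to 43.2 kcal/mol, which is 0.6 kcal/mol off: within the allowance. This step is one of the 50 steps counted.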